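Which groups sit on or next to the reacting atoms in `Cl[C:9]([CH:5]=[CH2:6])=[CH2:3].O=C1C=C(F)C(=O)[CH:1]=[CH:7]1>>O=C1C=C(F)C(=O)[C@H:1]2[CH2:3][C:9](Cl)=[CH:5][CH2:6][C@@H:7]12`?

The step drawn here, read from left to right, is a Diels-Alder reaction.

What does the diene carry? The diene `[CH2:6]=[CH:5][C:9](=[CH2:3])Cl` is a chain of four carbons with chlorine on the inner carbon C9. C9 is double-bonded to the methylene end C3 and singly bonded to C5, a carbon with one hydrogen, which is double-bonded to the other methylene end, C6.

What does the dienophile carry? The dienophile `O=C1[CH:7]=[CH:1]C(=O)C(F)=C1` is a quinone: a six-membered ring with two carbonyl groups. Its reacting carbons C1 and C7 each bear one hydrogen, and each is bonded to one carbonyl carbon. Fluorine stands on the ring's other carbon-carbon double bond, next to the carbonyl carbon attached to C1.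

What is new in the product `O=C1C(F)=CC(=O)[C@@H:7]2[CH2:6][CH:5]=[C:9](Cl)[CH2:3][C@H:1]12`? Two bonds form, C6-C7 and C3-C1. A new six-membered ring closes from C1, C3, C9, C5, C6 and C7, fused to the quinone ring at C1-C7.

What becomes of the old double bonds? C9-C3 drops to a single bond, C6-C5 drops to a single bond, C7-C1 drops to a single bond, and C5-C9 rises to a double bond. As drawn, C1 and C7 are now stereocentres, each still bearing its hydrogen.

The energies are electronic, in the gas phase; reaction energies are differences between the separate, relaxed molecules of the two sides; both levels are run on one set of geometries, from B3LYP-D3(BJ)/def2-SVP. This step's reaction energy reads -43.3 kcal/mol at M06-2X/def2-TZVP and -45.9 kcal/mol at ωB97M-V/def2-TZVP; the shift is -2.6 kcal/mol. Within the class, over 4,069 counted steps, the shift has a median of -2.7 kcal/mol, eight of ten from -4.1 kcal/mol to -1.8 kcal/mol; this step is among those counted and lies inside that span. For a further step in this class, the class's rule gives its reaction energy at ωB97M-V/def2-TZVP as the one at M06-2X/def2-TZVP less 2.7 kcal/mol, usually to within 1.4 kcal/mol (how far the span above reaches from its median); what the margin covers is the shift's spread among the counted steps, not the error of either level. Applied to this step, the rule turns -43.3 kcal/mol into -46.0 kcal/mol (less 2.7 kcal/mol), where ωB97M-V/def2-TZVP gives -45.9 kcal/mol; 0.1 kcal/mol apart, inside the margin.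

How often such an estimate holds was counted on some computed cases of the class; for further cases it may hold less often.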